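`C/[N+:1]([CH2-:7])=[CH:9]/C#N.C1CC1[CH:8]=[CH2:3]>>C[N:1]1[CH2:7][C@@H:8](C2CC2)[CH2:3][C@H:9]1C#N`

`C/[N+:1]([CH2-:7])=[CH:9]/C#N.CO[CH:8]=[CH2:3]>>CO[C@H:8]1[CH2:7][N:1](C)[C@@H:9](C#N)[CH2:3]1`

Read from left to right, both reactions drawn here are of one class: each is a 1,3-dipolar cycloaddition of an azomethine ylide to an alkene.

From the cyclopropyl member to the methoxy member, one thing changes: the group on C8 of the alkene, a cyclopropyl ring in the cyclopropyl member and a methoxy group, joined through its oxygen, in the methoxy member. The azomethine ylide is common to both reactions. N1 carries the positive charge and a methyl group, C7 is a methylene carbon with the negative charge, and C9 is double-bonded to N1 and carries a cyano group. The alkene is vinylcyclopropane in the cyclopropyl member and methyl vinyl ether in the methoxy member; its double bond joins C8 to C3, a bare methylene end. In both reactions two bonds form, C9-C3 and C7-C8, and no bond breaks outright. C3-C8 and N1-C9 each drop to a single bond. The changed group sits directly on a reacting atom: C8, one end of the new C7-C8 bond. Each product is a pyrrolidine, a saturated ring of five atoms with one nitrogen. The ring runs N1, C7, C8, C3, C9 and back to N1, and the methyl and cyano groups stay in place on it. C8 and C9 are drawn as stereocentres.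

The geometries come from B3LYP-D3(BJ)/def2-SVP for both levels; the barriers are given in electronic energy, in the gas phase; which barrier is the lower is said only for gaps over 1.0 kcal/mol; for either member a barrier is the height above the separated molecules.

At M06-2X/def2-TZVP, the cyclopropyl member has a barrier of 2.2 kcal/mol and the methoxy member one of 7.3 kcal/mol; between the two lies a gap of 5.1 kcal/mol, the cyclopropyl member being the lower.

At ωB97M-V/def2-TZVP one finds a barrier of 2.1 kcal/mol for the cyclopropyl member and of 7.2 kcal/mol for the methoxy member: the two lie 5.1 kcal/mol apart, and the cyclopropyl member has the lower barrier.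

From M06-2X/def2-TZVP to ωB97M-V/def2-TZVP the cyclopropyl member's barrier moves by -0.1 kcal/mol and the methoxy member's by -0.1 kcal/mol: taken as the methoxy member's barrier less the cyclopropyl member's, the gap is +5.1 kcal/mol before the change and after, the same to the tenth.

With 93 pairs of 110 reactions of this class counted, a barrier's move has a median size of 0.2 kcal/mol, a gap's move one of 0.2 kcal/mol, and eight of ten gaps move by no more than 0.4 kcal/mol; where the gap is called at M06-2X/def2-TZVP, in 60 pairs, the order holds at ωB97M-V/def2-TZVP in 56, turns in none and is too close to call in 4; the count takes in this pair too.

Where a further pair of the class comes in, the gap at M06-2X/def2-TZVP carries over to ωB97M-V/def2-TZVP as it is, within 0.4 kcal/mol in eight cases of ten; the barriers themselves move no further in this class: 0.2 kcal/mol in the median against 0.2 kcal/mol; what is counted is what the change of level does to a pair's gap, not the error of either level.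

With 0.0 kcal/mol, the move of this pair's gap lies within the allowance of 0.4 kcal/mol; the cyclopropyl member has the lower barrier at M06-2X/def2-TZVP and at ωB97M-V/def2-TZVP alike: the order holds.

How often such an estimate holds was counted on some computed cases of the class; for further cases it may hold less often.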